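The 2-furyl member: `C[C:9]([O:1][C@@H:8](c1ccco1)[CH:4]=[CH2:6])=[CH2:2]>>C[C:9](=[O:1])[CH2:2][CH2:6]/[CH:4]=[CH:8]\c1ccco1`. The ethoxy member: `CCO[C@H:8]([CH:4]=[CH2:6])[O:1][C:9](C)=[CH2:2]>>CCO/[CH:8]=[CH:4]\[CH2:6][CH2:2][C:9](C)=[O:1]`. The two reactions drawn here belong to one class: read from left to right, each is a Claisen-type [3,3]-sigmatropic rearrangement of an allyl vinyl or allyl aryl ether, sulfide or amine.

In both reactions the same six labelled atoms make up the reacting chain: C2, C9, O1, C8, C4, C6. Each reactant is an ether in which O1 links two carbon fragments. In one fragment, C9 bears O1 and a methyl group and is joined by a double bond to the methylene end C2. In the other, C8 is bonded to O1 and to C4, and C4 is joined by a double bond to the methylene end C6. The bond C2-C6 forms and the bond O1-C8 breaks. C9-O1 and C8-C4 each rise to a double bond, while C2-C9 and C4-C6 each drop to a single bond. The changed group sits on C8, one end of the bond that breaks. The 2-furyl member carries there a five-membered ring with one oxygen, attached through the ring carbon next to that oxygen. The ethoxy member carries an ethoxy group attached through its oxygen, so C8 in that reactant bears two oxygens. Each product is a methyl ketone with C9 as its carbonyl carbon, and the methylene groups C2 and C6 link it to a cis double bond between C4 and C8, with the changed group still on C8.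

Both media are asked on one set of geometries, optimised in the gas phase; the two barriers have one kind of zero: the reactant at its lowest located minimum; gaps of 1.0 kcal/mol or less are left uncalled; every barrier below is an electronic energy at B3LYP-D3(BJ)/def2-SVP. For the 2-furyl member the barrier in the gas phase is 21.8 kcal/mol, for the ethoxy member it is 22.9 kcal/mol: the 2-furyl member has the lower one, by 1.1 kcal/mol. In a conductor-like polarizable continuum model of acetonitrile the calculation gives 20.2 kcal/mol for the 2-furyl member and 21.6 kcal/mol for the ethoxy member; between the two lies a gap of 1.4 kcal/mol, the 2-furyl member being the lower. The barriers move by -1.6 kcal/mol for the 2-furyl member and by -1.3 kcal/mol for the ethoxy member between the gas phase and the conductor-like model of acetonitrile; the gap, the ethoxy member's barrier less the 2-furyl member's, goes from +1.1 kcal/mol to +1.4 kcal/mol: a move of 0.3 kcal/mol. Over 1,479 counted pairs, made of 1,517 reactions of this class, the same change of medium moves a barrier by 1.3 kcal/mol in the median and a pair's gap by 0.4 kcal/mol, sizes without sign; eight of ten gaps move by 1.0 kcal/mol or less; 855 of the pairs have a gap that is called in the gas phase: in the conductor-like model of acetonitrile the order is kept in 730 of these, turned round in 1 and too close to call in 124; this pair is among those counted. For a further pair of this class, the gap in the conductor-like model of acetonitrile is estimated as the gap in the gas phase, plus or minus 1.0 kcal/mol in eight cases of ten; a barrier by itself moves by 1.3 kcal/mol in the median, at least twice as far as a gap (0.4 kcal/mol); these numbers are on the change of medium alone, not on how true the continuum model is. This pair's gap moves by 0.3 kcal/mol, within the 1.0 kcal/mol that eight of ten keep; the pair's order holds: the 2-furyl member has the lower barrier in the gas phase and in the conductor-like model of acetonitrile.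

How often such an estimate holds was counted on some computed cases of the class; for further cases it may hold less often.

Outside that comparison, on the same geometries, the more reliable ωB97M-V/def2-TZVP gives gas-phase barriers of 30.6 kcal/mol for the 2-furyl member and 30.6 kcal/mol for the ethoxy member. By those values the two barriers are too close to rank. In acetonitrile, by the same solvent shifts as above, they become 29.0 kcal/mol for the 2-furyl member and 29.3 kcal/mol for the ethoxy member, so there the two barriers are too close to rank.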